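Which end of the diene `[CH2:4]=[CH:9][C:1](=[CH2:5])C(F)(F)F` takes the oxygen of `[O:7]=[CH:2]C(F)F`?

In the diene, C1 carries the trifluoromethyl group. It is doubly bonded to C5 and singly bonded to C9, and C9 is doubly bonded to the terminal C4. In the partner, C2 carries the difluoromethyl group and is doubly bonded to O7. Each molecule brings two reacting ends, and there are two ways to pair them.

The para pairing is drawn `FC(F)(F)[C:1]([CH:9]=[CH2:4])=[CH2:5].FC(F)[CH:2]=[O:7]>>FC(F)[C@@H:2]1[CH2:4][CH:9]=[C:1](C(F)(F)F)[CH2:5][O:7]1`. Here C4-C2 forms and C5-O7 forms, closing a six-membered ring. C9-C1 rises to a double bond, while C4-C9, C1-C5 and C2-O7 each drop to a single bond. The product is `FC(F)[C@@H]1CC=C(C(F)(F)F)CO1`.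

The meta pairing is drawn `FC(F)(F)[C:1]([CH:9]=[CH2:4])=[CH2:5].FC(F)[CH:2]=[O:7]>>FC(F)[C@H:2]1[CH2:5][C:1](C(F)(F)F)=[CH:9][CH2:4][O:7]1`. Now C5-C2 forms and C4-O7 forms, and again a six-membered ring closes. C1-C9 rises to a double bond, while C5-C1, C9-C4 and C2-O7 each drop to a single bond. The product is `FC(F)[C@H]1CC(C(F)(F)F)=CCO1`, with the trifluoromethyl carbon in a different place relative to the ring oxygen.

Each pairing also goes by two shape names, endo and exo, with the difluoromethyl group as the reference. That makes four paths: endo para, exo meta, endo meta and exo para. In each, the reacting atoms form a ring of six atoms at the transition state.

How far have the new bonds come at these four transition states? The bond orders are of Wiberg's kind, in the IAO basis and the charges are IAO charges, at B3LYP-D3(BJ)/def2-SVP. The transition state is early in all four paths. Taking the paths in turn, the two forming bonds have made 39% of their change in bond order on average at the transition state of the endo para path, and the calculation assigns a synchronicity of 0.88 at the transition state of the endo para path. Next, the two forming bonds have made 38% of their change in bond order on average at the transition state of the exo meta path, beside a synchronicity of 0.88 at the transition state of the exo meta path. For the third, the two forming bonds have made 39% of their change in bond order on average at the transition state of the endo meta path, beside a synchronicity of 0.86 at the transition state of the endo meta path. For the fourth, the two forming bonds have made 38% of their change in bond order on average at the transition state of the exo para path, beside a synchronicity of 0.91 at the transition state of the exo para path.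

What barrier does each path show? The setting, unless another is named: electronic energy, ωB97M-V/def2-TZVP//B3LYP-D3(BJ)/def2-SVP, the gas phase, with a barrier measured from the separated molecules. The calculation comes to a barrier of 18.4 kcal/mol in electronic energy above the separated molecules at ωB97M-V/def2-TZVP//B3LYP-D3(BJ)/def2-SVP in the gas phase on the endo para path. The next path has a barrier of 19.8 kcal/mol in electronic energy above the separated molecules at ωB97M-V/def2-TZVP//B3LYP-D3(BJ)/def2-SVP in the gas phase on the exo meta path. Its partner in the same pairing shows a barrier of 20.1 kcal/mol in electronic energy above the separated molecules at ωB97M-V/def2-TZVP//B3LYP-D3(BJ)/def2-SVP in the gas phase on the endo meta path. The remaining path has a barrier of 18.9 kcal/mol in electronic energy above the separated molecules at ωB97M-V/def2-TZVP//B3LYP-D3(BJ)/def2-SVP in the gas phase on the exo para path.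

Do the two para paths stand apart? The barrier in electronic energy above the separated molecules at ωB97M-V/def2-TZVP//B3LYP-D3(BJ)/def2-SVP in the gas phase of the endo para path and that of the exo para path lie 0.5 kcal/mol apart, which counts as about the same. The endo para path and the exo para path lie too close to name a winner.

And the two meta paths? The barrier in electronic energy above the separated molecules at ωB97M-V/def2-TZVP//B3LYP-D3(BJ)/def2-SVP in the gas phase on the exo meta path, 19.8 kcal/mol, and that on the endo meta path, 20.1 kcal/mol, are about the same.

How do the pairings stand against each other? Going from the exo meta path to the endo para path lowers the barrier in electronic energy above the separated molecules at ωB97M-V/def2-TZVP//B3LYP-D3(BJ)/def2-SVP in the gas phase by 1.4 kcal/mol, from 19.8 kcal/mol to 18.4 kcal/mol. Going from the endo meta path to the endo para path lowers the barrier in electronic energy above the separated molecules at ωB97M-V/def2-TZVP//B3LYP-D3(BJ)/def2-SVP in the gas phase by 1.7 kcal/mol, from 20.1 kcal/mol to 18.4 kcal/mol. Across the pairings in the exo and endo forms, the barrier in electronic energy above the separated molecules at ωB97M-V/def2-TZVP//B3LYP-D3(BJ)/def2-SVP in the gas phase on the exo para path, 18.9 kcal/mol, is lower than that on the endo meta path, 20.1 kcal/mol. The four paths span a range of 1.7 kcal/mol between the lowest and the highest value of the barrier in electronic energy above the separated molecules at ωB97M-V/def2-TZVP//B3LYP-D3(BJ)/def2-SVP in the gas phase in the series.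

Where does the charge sit on the reacting atoms? The diene carbon joining C2 carries -0.27 e on C4 at the transition state of the endo para path and -0.29 e on C4 at the transition state of the exo para path. In the other pairing it carries -0.29 e on C5 at the transition state of the exo meta path and -0.28 e on C5 at the transition state of the endo meta path. The diene carbon joining O7 carries -0.12 e on C5 at the transition state of the endo para path and -0.12 e on C4 at the transition state of the exo meta path. C2 itself carries 0.14 e on C2 at the transition state of the endo para path and 0.12 e on C2 at the transition state of the exo meta path, and O7 carries -0.42 e on O7 at the transition state of the endo para path and -0.42 e on O7 at the transition state of the exo meta path.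

Finally, what separates the products from the starting pair? Set side by side, in rising order of the reaction energy in electronic energy between the separate, relaxed molecules of the two sides at ωB97M-V/def2-TZVP//B3LYP-D3(BJ)/def2-SVP in the gas phase: the endo meta path, -36.6 kcal/mol, and the exo meta path, -36.6 kcal/mol, and the endo para path, -35.8 kcal/mol, and the exo para path, -35.8 kcal/mol, about the same.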